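`C/[CH:6]=[N+:1](/C)[O-:9].FC(F)[C:8]#[CH:3]>>C[C@@H:6]1[N:1](C)[O:9][C:8](C(F)F)=[CH:3]1`

`C=C/[CH:6]=[N+:1](/C)[O-:9].FC(F)[C:8]#[CH:3]>>C=C[C@@H:6]1[N:1](C)[O:9][C:8](C(F)F)=[CH:3]1`

The two reactions shown share their class: either one, taken from left to right as drawn, is a 1,3-dipolar cycloaddition of a nitrone to an alkyne.

The methyl member and the vinyl member share their alkyne: C3 is its terminal carbon, triple-bonded to C8, and C8 carries the difluoromethyl group. They also share the nitrone core, with C6 double-bonded to the positively charged N1, N1 singly bonded to the negatively charged O9, and a methyl group on N1. Each left-hand side is two separate molecules, the alkyne and a nitrone. Each right-hand side is one molecule built on a five-membered ring that runs N1, O9, C8, C3, C6. For both members, two new bonds form: C6-C3 and O9-C8. C6-N1 drops to a single bond, C3-C8 drops to a double bond, and the formal charges on N1 and O9 are gone.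

The one changed group is the substituent on C6: a methyl group in the methyl member, a vinyl group in the vinyl member. On the left-hand side it sits directly on C6, the carbon double-bonded to N1. On the right-hand side it sits on that same atom, now a ring carbon bonded to C3. In the vinyl member, the group's carbon-carbon double bond stands next to C6, outside the ring.

Structures are not part of the comparison: reactants and products are those of B3LYP-D3(BJ)/def2-SVP, and so are the harmonic frequencies; which member has the lower, that is the more negative, reaction energy is said only for differences above 1.0 kcal/mol; a reaction energy is, for both members, the difference between the separate, relaxed molecules of the two sides, left-hand side subtracted from right-hand side; neither the level nor the medium changes: each number is a reaction energy at B3LYP-D3(BJ)/def2-SVP in the gas phase; free energy is meant at 298.15 K, with each molecule as an ideal gas at 1 atm; where two molecules become one, the free motion of two is traded for vibration in one, and the entropy so lost puts the reaction energy in free energy above the electronic one.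

The methyl member has a reaction energy of -52.1 kcal/mol in electronic energy, the vinyl member one of -46.0 kcal/mol: a difference of 6.1 kcal/mol, and the methyl member lies lower.

In free energy the reaction energy of the methyl member is -34.7 kcal/mol and that of the vinyl member -29.8 kcal/mol; the methyl member's reaction energy is the lower of the two, by 4.9 kcal/mol.

Subtracting the methyl member's reaction energy from the vinyl member's gives the energy of a formal exchange: the vinyl member's reaction forwards, the methyl member's backwards.

The methyl member's reaction energy shifts by +17.4 kcal/mol between electronic energy and free energy; the vinyl member's shifts by +16.2 kcal/mol; the difference reads +6.1 kcal/mol in electronic energy and +4.9 kcal/mol in free energy and so changes by 1.2 kcal/mol.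

Within the class (480 counted pairs from 459 reactions), a pair's difference changes by a median of 0.5 kcal/mol, against 16.8 kcal/mol for a reaction energy alone, both as sizes; in eight pairs out of ten the change is 1.1 kcal/mol or less; a lower member is named in electronic energy in 313 pairs; in free energy that member stays lower in 283, gives way in none, and the call is too close in 30; this pair was itself counted for the class.

In the case of one more pair from this class, the difference in electronic energy serves as the estimate in free energy, to within 1.1 kcal/mol eight times out of ten; of the 313 ranked pairs the ranking survives in 283; one reaction energy alone shifts by 16.8 kcal/mol in the median, at least double the 0.5 kcal/mol of a difference; what is measured is the change of the kind of energy, not the error of the harmonic treatment.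

For this pair the rule is off by 1.2 kcal/mol, a miss outside the 1.1 kcal/mol that covers eight pairs in ten; the methyl member stays the lower member, in electronic energy and in free energy.

How often such an estimate holds was counted on some computed cases of the class; for further cases it may hold less often.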